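Start with what is drawn: `Clc1ccc(/[N:1]=[CH:8]/[CH:4]=[CH:6]\[CH3:7])cc1>>Clc1ccc([NH:1]/[CH:8]=[CH:4]\[CH:6]=[CH2:7])cc1`. What sits on the reacting atoms? On the left, N1 carries a benzene ring with a chlorine para to the nitrogen, and a double bond to C8. C8, C4 and C6 each bear one hydrogen, and the chain ends in the methyl carbon C7, which holds H7. On the right, the same ring stays on N1, the former H7 stands on N1, and C7 is a methylene end.

What has to change to get from one drawing to the other? H7-C7 breaks and H7-N1 forms. C7-C6 rises to a double bond, and C4-C8 rises to a double bond. C6-C4 drops to a single bond, and C8-N1 drops to a single bond.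

As drawn, from left to right, this step is a [1,5] sigmatropic shift of hydrogen from a methyl group, cis to the imine carbon and facing the lone pair of nitrogen, to the nitrogen of a 1-azadiene, giving a dienamine.

How high is the climb to the saddle point of this shift? A sceptic asks something else alongside it: is that one number, or several, and what must be named before any of them means anything? Energies are given in electronic energy at ωB97M-V/def2-TZVP//B3LYP-D3(BJ)/def2-SVP in the gas phase and a barrier is counted from the reactant at its lowest located minimum, unless something else is named. On that convention the calculation arrives at a barrier of 30.9 kcal/mol in electronic energy above the reactant at its lowest located minimum at ωB97M-V/def2-TZVP//B3LYP-D3(BJ)/def2-SVP in the gas phase.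

What becomes of this figure when the structures stay and only the method of the energy changes? On the geometries optimised at B3LYP-D3(BJ)/def2-SVP, the saddle point's and those of the minima on both sides, the barrier in electronic energy above the reactant at its lowest located minimum in the gas phase comes to 26.5 kcal/mol at B3LYP-D3(BJ)/def2-SVP, 30.7 kcal/mol at B3LYP-D3(BJ)/6-31G(d), 29.1 kcal/mol at B3LYP-D3(BJ)/def2-TZVP and 30.9 kcal/mol at ωB97M-V/def2-TZVP.

How large is each step away from the level of the geometries? Going from B3LYP-D3(BJ)/def2-SVP to B3LYP-D3(BJ)/6-31G(d)//B3LYP-D3(BJ)/def2-SVP, in electronic energy in the gas phase, raises the barrier, counted from the reactant at its lowest located minimum, by 4.2 kcal/mol. Then the second comparison: going from B3LYP-D3(BJ)/def2-SVP to B3LYP-D3(BJ)/def2-TZVP//B3LYP-D3(BJ)/def2-SVP, in electronic energy in the gas phase, raises the barrier, counted from the reactant at its lowest located minimum, by 2.6 kcal/mol.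

Where does the step lead?

The path has a reaction energy that comes to 1.9 kcal/mol in electronic energy between the minima at the two ends of the path at ωB97M-V/def2-TZVP//B3LYP-D3(BJ)/def2-SVP in the gas phase. It also has a reaction energy that comes to 0.5 kcal/mol in electronic energy between the minima at the two ends of the path at B3LYP-D3(BJ)/def2-SVP in the gas phase.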